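Trust nothing here that the structures cannot show. At the reactant end of the path the step stands like this: `COC(=O)C[C:1]#[N+:3][CH-:4][C:9](OC)=[CH2:5]>>COC(=O)C[C:1]1=[N:3][CH:4]=[C:9](OC)[CH2:5]1`. The step drawn here, read from left to right, is a 1,5-electrocyclisation of a C-vinyl nitrile ylide.

Check the left side atom by atom. C1 carries a methylene group, which leads on to the ester group, and C1 is triply bonded to N3. N3 bears the formal plus charge. C4 is bonded to N3, holds one hydrogen and bears the formal minus charge. C9 is bonded to C4, carries a methoxy group and is doubly bonded to C5, a methylene end. So the chain runs C1, N3, C4, C9, C5, with C1 and C5 at its two ends.

Now the right side. The formal charges are gone, and the molecule holds a five-membered ring. One bond forms as drawn, C1-C5. C1-N3 drops from a triple to a double bond, C4-C9 gains double-bond character and C9-C5 drops to a single bond, each as the drawing shows. C4-N3 is drawn single on both sides. A drawing carries bonds alone; distances and energies have to come from the calculation.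

The setting, unless another is named: electronic energy, B3LYP-D3(BJ)/def2-SVP, the gas phase, with a barrier measured from the minimum at the reactant end of the path. By bond order is meant the Wiberg bond order in the IAO basis.

Take C1 and C5 as the atoms to watch: how far apart do they stand, and what bond order joins them? In the calculation, 24% of the way along the stretch of the path in which the bonds change, the electronic energy at B3LYP-D3(BJ)/def2-SVP in the gas phase lies 11.9 kcal/mol above the minimum at the reactant end of the path; C1-C5 measures 2.53 Å (bond order 0.23).

Where does the transition state lie? The transition state lies at 31% of the stretch of the path in which the bonds change.

How high does that saddle point stand? The calculation finds a barrier of 12.1 kcal/mol at B3LYP-D3(BJ)/def2-SVP in the gas phase, in electronic energy, above the minimum at the reactant end of the path. Beside it stands a barrier of 10.8 kcal/mol at ωB97M-V/def2-TZVP//B3LYP-D3(BJ)/def2-SVP in the gas phase, in electronic energy, above the minimum at the reactant end of the path.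

How far has the bond change come at that saddle point? Judged by how far the bond change has come at the transition state, 24% (under 40% early, over 60% late), the transition state is early; the per cent of the stretch says where it lies on the way, which is another measure. The path runs in one stage.

Where along the stretch is C1-C5 midway through its change? C1-C5 has made half of its change by 52% of the stretch of the path in which the bonds change.

Past that, what has become of C1-C5? On the computed path, 95% of the way along the stretch of the path in which the bonds change, the electronic energy at B3LYP-D3(BJ)/def2-SVP in the gas phase lies 21.5 kcal/mol below the minimum at the reactant end of the path; C1-C5 measures 1.68 Å (bond order 0.93). By the calculation, the point at 95% of that stretch is not the path's end: its energy stands 18.1 kcal/mol above the minimum at the product end of the path. For the step as drawn, the calculation gives a reaction energy of -39.6 kcal/mol at B3LYP-D3(BJ)/def2-SVP in the gas phase, in electronic energy, between the minima at the two ends of the path.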